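`N#CC[N:1]=[N+:9]=[N-:3].C1CC([CH:6]=[CH2:8])C1`

Student: How does the azide add to the vinyl group here, and where along the way does the energy peak?

Start with the bonds, named by their atoms. N1-C6 forms and N3-C8 forms; these are the only new bonds in the step. The azide is `N#CC[N:1]=[N+:9]=[N-:3]`. N1 is the nitrogen that carries the cyanomethyl group, N9 is the central nitrogen with the formal positive charge, and N3 is the terminal nitrogen with the formal negative charge. The alkene is `C1CC([CH:6]=[CH2:8])C1`. C6 is the vinyl carbon attached to the cyclobutane ring, and C8 is the methylene end. The product is `N#CC[N:1]1[N:9]=[N:3][CH2:8][C@H:6]1C1CCC1`, in which N1, N9, N3, C8 and C6 make up a new ring, so C6 now holds both the cyclobutyl group and N1. In the drawings C6-C8 and N1-N9 each drop to a single bond, while the double bond between nitrogens is drawn at N9-N3 in the product. At the transition state the reacting atoms form a ring of five atoms.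

That leaves several questions. How long are the two new bonds at a given place on the path, and what does the energy stand at there? Where does the transition state lie? Do the bonds change in one stage or in several? How high is the barrier?

Two conventions are needed for the answers. For energies, barriers are counted from the complex of the two partners; unless something else is named they are given in electronic energy, in the gas phase, at B3LYP-D3(BJ)/def2-SVP. For the bonds, by bond order is meant the Wiberg bond order in the IAO basis, by charge the IAO charge.

Now walk along the path from the reactant end. Keep your eye on the two gaps, from N1 to C6 and from N3 to C8, each with its bond order. On the way up, 26% into the stretch of the path in which the bonds change, the electronic energy at B3LYP-D3(BJ)/def2-SVP in the gas phase stands at 13.9 kcal/mol above the complex of the two partners; N1-C6 is 2.40 Å long (bond order 0.14), N3-C8 is 2.33 Å long (0.18).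

Next, look for the top of the energy profile. According to the calculation, the transition state lies at 44% of the stretch of the path in which the bonds change. Moreover, judged by how far the bond changes have come, the transition state is early. The climb to that point comes out as a barrier of 16.2 kcal/mol in electronic energy above the complex of the two partners at B3LYP-D3(BJ)/def2-SVP in the gas phase. A single-point energy on the same geometry yields a barrier of 21.2 kcal/mol in electronic energy above the complex of the two partners at ωB97M-V/def2-TZVP//B3LYP-D3(BJ)/def2-SVP in the gas phase.

You also asked how the changes are spread over the path. For the whole set of changing bonds, along the path the bonds change in one stage. Each new bond has its own midpoint: N1-C6 is half changed at 61% of the stretch of the path in which the bonds change, and N3-C8 is half changed at 52% of that stretch.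

Finally, go to the product end and look at the same two distances again, now as bonds of the closed ring: 100% into the stretch of the path in which the bonds change, the electronic energy at B3LYP-D3(BJ)/def2-SVP in the gas phase stands at 15.4 kcal/mol below the complex of the two partners; N1-C6 is 1.63 Å long (bond order 0.87), N3-C8 is 1.50 Å long (0.98).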